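What the forecaster could see was the pair of drawn structures, the list of bonds that change, and the level and medium of the calculation; no computed energy, length or bond order lay before it. The reactant is `C[C:4](=O)[CH:5](C)/[C:8](C)=[C:3](/C)N` and the product is `C[C:4](=O)[C:3](C)(N)/[C:8](C)=[CH:5]/C`. Read off these drawings, the acetyl carbon C4 is bonded to C5 in the reactant and to C3 in the product. C5-C4 breaks and C4-C3 forms. The double bond drawn between C8 and C3 in the reactant stands between C5 and C8 in the product, and C3 bears the amino group on both sides. The reacting atoms C4, C5, C8 and C3 form a ring of four atoms at the transition state.

From these structures the forecaster reasoned toward three things. It reasoned, mistakenly, that the amino group should make C3 the nucleophilic end of the double bond, so that C3 would be suited to attack the carbonyl carbon C4; in this enamine the nucleophilic end is the far carbon, C8. The forecaster thought that the carbonyl oxygen could let the acyl fragment take up negative charge as the old bond loosened, and that the methyl groups would support positive character on the three-carbon fragment. The forecaster judged a shift through a four-centre arrangement to be intrinsically costly, and it reasoned that the migrating carbon could not use its carbonyl pi system efficiently there. A costly barrier was therefore expected, with the amino group expected to take something off it. On the energy balance, the forecaster argued that the reactant would keep its conjugated enamine while the product should offer a trisubstituted alkene and a tertiary carbon carrying amine and acetyl. The two sides were expected to lie close in energy, so the saddle point should sit near the middle of the path. The forecaster pictured C3 reaching toward C4 while the old bond would still be substantially present, so both partial bonds should be long and alike, the forming one expected to be slightly the longer.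

The geometry comes first. In the optimised reactant the bond to be given up is an ordinary single bond, C5-C4 at 1.54 Å at the reactant end of the path. The saddle point, identified by a single imaginary frequency of 419i cm-1, has C5-C4 at 2.14 Å at the transition state. For this breaking bond, the forecast of 2.10 Å for C5-C4 was 0.04 Å too short, which counts as a hit. The new contact appears in the same structure as C4-C3 at 2.16 Å, to be set beside C4-C3 at 1.56 Å at the product end of the path. The blind forecast of 2.15 Å for C4-C3 at the transition state was 0.01 Å too short, which counts as a hit.

Lengths alone leave open how far each bond has come, and a convention is needed for that question: the bond orders are of Wiberg's kind, in the IAO basis and the charges are IAO charges, at B3LYP-D3(BJ)/def2-SVP. The two partial bonds of the four-atom ring are C5-C4 with a bond order of 0.33 at the transition state and C4-C3 with a bond order of 0.30. Expressed as progress, C5-C4 has made 67% of its change in bond order, whereas C4-C3 has made 32% of its change in bond order. The two bonds of the allylic backbone are C5-C8 with a bond order of 1.21 and C8-C3 with a bond order of 1.17. On average the two forming and breaking bonds stand at 49% of their change in bond order. As to where the saddle point lies along the path, the blind forecast that the transition state would be central holds: the saddle point is central.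

The energies remain, and their convention has to be fixed beforehand: energies are given in electronic energy at ωB97M-V/def2-TZVP//B3LYP-D3(BJ)/def2-SVP in the gas phase, unless something else is named, and a barrier is counted from the minimum at the reactant end of the path. The two ends of the path are separated by a reaction energy of 4.5 kcal/mol in electronic energy between the minima at the two ends of the path at ωB97M-V/def2-TZVP//B3LYP-D3(BJ)/def2-SVP in the gas phase. At this level, the two sides lie further apart in energy than the forecaster expected. Across the three functionals applied to the same geometries, the barrier in electronic energy above the minimum at the reactant end of the path in the gas phase, always with the saddle point and the minima on both sides as optimised at B3LYP-D3(BJ)/def2-SVP, comes to 58.2 kcal/mol at B3LYP-D3(BJ)/def2-SVP, 61.0 kcal/mol at M06-2X/def2-TZVP and 62.8 kcal/mol at ωB97M-V/def2-TZVP. Regarding the height of the climb, the blind forecast of 38.0 kcal/mol for the barrier in electronic energy above the minimum at the reactant end of the path at ωB97M-V/def2-TZVP//B3LYP-D3(BJ)/def2-SVP in the gas phase was 24.8 kcal/mol too low.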